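In the drawn reaction `CC[C:8]#[N+:6][CH2-:3].C[C:7]([N+](=O)[O-])=[CH2:4]>>CC[C:8]1=[N:6][CH2:3][C@:7](C)([N+](=O)[O-])[CH2:4]1`, an ethyl group sits on C8, a methyl group and a nitro group sit on C7, and C3 and C4 each carry two hydrogens. The step drawn here, read from left to right, is a 1,3-dipolar cycloaddition of a nitrile ylide to an alkene. The ylide `[CH2-:3][N+:6]#[C:8]CC` is an open chain: C3 bears a formal negative charge and is singly bonded to N6, which bears a formal positive charge and is triply bonded to C8. The alkene `[CH2:4]=[C:7](C)[N+](=O)[O-]` joins C4 and C7 by a double bond, with C4 at the end of the chain. The product `CC[C:8]1=[N:6][CH2:3][C@:7](C)([N+](=O)[O-])[CH2:4]1` is a five-membered cyclic imine. On the product side two new bonds stand: C8-C4 forms at one end of the ylide, and C3-C7 forms at the other. The former alkene bond C4-C7 drops to a single bond. N6 and C8 are joined by a double bond in the product, where the ylide has a triple bond. The ring atoms in order are C8, N6, C3, C7 and C4. The formal charges on C3 and N6 are absent from the product. C7 carries four different groups, namely methyl, nitro, C3 and C4, and the product is drawn with one defined configuration at this centre. By reaction energy is meant the difference between the separate, relaxed molecules of the two sides; one set of geometries, optimised at B3LYP-D3(BJ)/def2-SVP, serves both levels; all energies are electronic energies in the gas phase. This step's reaction energy reads -73.2 kcal/mol at B3LYP-D3(BJ)/def2-SVP and -67.7 kcal/mol at B3LYP-D3(BJ)/def2-TZVP, a shift of +5.5 kcal/mol. For this class (262 counted steps), shifts run from +4.1 kcal/mol to +5.8 kcal/mol in eight cases of ten, with a median of +4.9 kcal/mol; among those counted, this step lies inside that span. As to a further step of the class, the reaction energy at B3LYP-D3(BJ)/def2-TZVP is estimated as the one at B3LYP-D3(BJ)/def2-SVP plus 4.9 kcal/mol, with a margin of 0.9 kcal/mol, that span's farthest reach from its median; what the margin covers is the shift's spread among the counted steps, not the error of either level. Applied to this step, the rule turns -73.2 kcal/mol into -68.3 kcal/mol (plus 4.9 kcal/mol); the value computed at B3LYP-D3(BJ)/def2-TZVP is -67.7 kcal/mol; the two values lie 0.6 kcal/mol apart, inside the margin. B3LYP-D3(BJ)/def2-TZVP puts this step's reaction energy too high: on the same geometries ωB97M-V/def2-TZVP gives -80.0 kcal/mol.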